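`O=[C:4]([N:8]=[N+:5]=[N-:7])[C:1]1(c2ccc(Cl)cc2)CC1`

A cyclopropane ring bears the carbonyl group of an acyl azide and, on that same ring carbon, a para-chlorophenyl group. That ring carbon is C1, and the carbonyl carbon bonded to it is C4. The step as drawn is `O=[C:4]([N:8]=[N+:5]=[N-:7])[C:1]1(c2ccc(Cl)cc2)CC1>>[N:7]#[N:5].O=[C:4]=[N:8][C:1]1(c2ccc(Cl)cc2)CC1`. As drawn, from left to right, this step is a Curtius rearrangement.

The left side holds one molecule, the acyl azide `[N-:7]=[N+:5]=[N:8][C:4](=O)[C:1]1(c2ccc(Cl)cc2)CC1`. Its azide chain is N8, N5, N7: N8 is bonded to C4, N5 carries a formal positive charge and N7 a formal negative charge. C4 has a double bond to oxygen, a single bond to N8 and a single bond to C1. The right side holds two molecules. One is dinitrogen, `[N:7]#[N:5]`, made of N5 and N7. The other is the isocyanate `O=[C:4]=[N:8][C:1]1(c2ccc(Cl)cc2)CC1`, in which N8 stands between C1 and C4, and C4 has double bonds to N8 and to oxygen. Both product molecules are drawn without formal charges.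

C1-N8 is the new single bond on the product side. C1-C4 is gone, which detaches C1 from the carbonyl carbon. N8-N5 is gone as well, which separates the dinitrogen unit from the rest of the molecule. C4-N8 rises to a double bond. N5-N7 rises to a triple bond.

In this class one molecule becomes two; a single level serves throughout, B3LYP-D3(BJ)/def2-SVP in the gas phase, for geometries and harmonic frequencies too; each reaction energy is the difference between the separate, relaxed molecules of the two sides: what the product side has, less what the reactant side has; free energies are for ideal gases at 298.15 K, each species at 1 atm. The electronic reaction energy of this step, -40.8 kcal/mol, becomes -54.3 kcal/mol in free energy: the correction amounts to -13.5 kcal/mol. One molecule ends as two, so vibration has turned into free motion: the entropy term alone comes to -11.7 kcal/mol; beside the entropy term stands -1.8 kcal/mol of zero-point energy and thermal enthalpy. Across all classes, over 8,144 computed steps in which one molecule becomes two (none larger than 24 non-hydrogen atoms), the corrections centre on a median of -15.1 kcal/mol, with four in five between -17.1 kcal/mol and -13.3 kcal/mol; without a class to go by, the estimate is the electronic reaction energy less 15.1 kcal/mol, give or take 2.0 kcal/mol. The margin is too narrow for some kinds of splitting, though, which take off about 18 kcal/mol. Counting this class alone, 224 steps give a median correction of -12.7 kcal/mol, four in five between -13.3 kcal/mol and -12.0 kcal/mol; this step lies under that range. On a further step of the class the estimate of the reaction energy in free energy is its electronic reaction energy less 12.7 kcal/mol, give or take 0.7 kcal/mol (how far that range reaches from its median); it is the correction's spread that the margin measures: how accurate the reaction energy is at this level is another matter. For this step the coarser estimate is -55.9 kcal/mol, the computed value -54.3 kcal/mol: 1.6 kcal/mol away, inside the coarser rule's margin of 2.0 kcal/mol. The class's rule, worked likewise: -40.8 kcal/mol less 12.7 kcal/mol gives -53.5 kcal/mol, 0.8 kcal/mol from the computed -54.3 kcal/mol, outside the class's margin of 0.7 kcal/mol; the nearer estimate is the class's. This step's electronic reaction energy is better taken from ωB97M-V/def2-TZVP, which on the same geometries gives -50.0 kcal/mol.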